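Which bonds change between the labelled atoms in the step `CO[C:1]1=[N:9][C@@H:6]([N+](=O)[O-])[CH2:2]1>>CO[C:1](/[N:9]=[CH:6]\[N+](=O)[O-])=[CH2:2]`, and how high is its barrier? The methoxy group sits on C1 and the nitro group on C6, and C2, the carbon next to both of them in the ring, is a methylene carbon with two hydrogens. As drawn, from left to right, this step is a four-electron ring opening of a 1-azetine. The ring of the reactant `CO[C:1]1=[N:9][C@@H:6]([N+](=O)[O-])[CH2:2]1` has four atoms: C1, N9, C6 and C2. Its one double bond joins C1 to N9. N9 carries nothing beyond the ring, and its two neighbours are C1 and C6. C6 lies between N9 and C2 and bears the nitro group and one hydrogen; it is the one stereocentre of the reactant, drawn with a defined configuration. C2 is joined to C1 on one side and to C6 on the other. The nitro group is drawn with a positive nitrogen and a negative oxygen, and it stays on C6 in the step, as the methoxy group stays on C1. The bond that breaks is C2-C6, the single bond between the methylene carbon and the carbon bearing the nitro group. With that bond gone the ring is open. Three further bonds change order: C2-C1 rises to a double bond, N9-C6 rises to a double bond, and C1-N9 drops to a single bond. The product `[CH2:2]=[C:1](/[N:9]=[CH:6]\[N+](=O)[O-])OC` is an open chain. New in it are the terminal methylene double bond at C1 and the double bond from N9 to C6, which is drawn with C1 and the nitro group on the same side; C6 is now a doubly bonded carbon and a stereocentre no more. Both barriers are electronic energies in the gas phase, counted from the reactant at its lowest located minimum, on geometries from B3LYP-D3(BJ)/def2-SVP. 36.1 kcal/mol at B3LYP-D3(BJ)/def2-SVP, 36.0 kcal/mol at B3LYP-D3(BJ)/def2-TZVP: this step's barrier moves by -0.1 kcal/mol between the two. In its class, 328 steps computed alike, the same change comes to -1.3 kcal/mol in the median and to between -1.7 kcal/mol and -0.7 kcal/mol in eight of ten: this step lies over the upper end of that span. A next step of this class computed alike: its barrier at B3LYP-D3(BJ)/def2-SVP plus the class's median, give or take 0.6 kcal/mol, is what to expect at B3LYP-D3(BJ)/def2-TZVP: it held in eight of ten or more of these steps. For this step the sum did not come within the allowance: 34.8 kcal/mol, 1.2 kcal/mol from its barrier at B3LYP-D3(BJ)/def2-TZVP.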